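Let me look at what I have before anything changes. The structure is `CCCC(=O)NN`, and with labels `C[CH2:3][CH2:1][C:5](=O)[NH:8]N`. I read it atom by atom. A methyl group sits on C3. C3 is a methylene carbon, and one of its hydrogens is H3. C3 is bonded to C1, a methylene carbon too. C1 is bonded to C5, the carbonyl carbon. C5 carries the oxygen by a double bond and N8 by a single bond. N8 has one hydrogen and a terminal amino group. Four carbons in a row, no ring, no formal charge. Good, that reading is fixed.

One atom, one label, from the first structure to the last: that is our bookkeeping. Among like atoms of a molecule the calculations do not say which one carries a label on. From the first structure to the last, by the labels: C5-H3, C3-C5 and C1-N8 are there at the end and were not at the start; C3-H3, C1-C5 and N8-C5 were there at the start and are not at the end.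

That gives me my questions. Which of these changes belongs to which step? What molecules stand between the two ends? How high is each saddle point?

Now the first step. I trace the bonds among the named atoms. H3 is on C3, C3 is on C1, C1 is on C5. Add a contact between C5 and H3, and the reacting atoms form a ring of four atoms: C5, H3, C3, C1. In step 1 C5-H3 forms and C3-H3 and C1-C5 break. What does that give? In the product C3 has given up H3 and C1 has given up C5. C1-C3 rises to a double bond. I draw the alkene: `C=CC`, with labels `C[CH:3]=[CH2:1]`. The methyl group is on C3, and C1 is the methylene carbon of the double bond. The second molecule is `NNC=O`, with labels `N[NH:8][CH:5]=O`. There C5 keeps its oxygen and N8, and it now carries the former H3 where C1 was. I check the atoms. The methyl group, C3 and C1 make three carbons in the alkene. C5, the oxygen, H3, N8 and the amino group make up the partner. Nothing is missing. One molecule has become two.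

How high is the saddle point between these two pictures?

At B3LYP-D3/TZVP in the gas phase, all energies are electronic energies, without zero-point or thermal corrections; a barrier counts from the side before its step, each molecule optimised on its own. The energies are the RGD1 data set's own, at B3LYP-D3/TZVP; the set tied each saddle point to its reaction by a trained classifier and reports no path followed from any of them at a DFT level; bond orders and charges are ours, at B3LYP-D3(BJ)/def2-SVP on its geometries.

For the climb the calculation finds a barrier of 94.1 kcal/mol for step 1. Between the two sides stands a reaction energy of 26.8 kcal/mol for step 1. The way back meets a reverse barrier of 67.3 kcal/mol for step 1.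

What does the ring of four look like at that saddle point? A word on measure: by bond order is meant the Wiberg bond order in the IAO basis, by charge the IAO charge, at B3LYP-D3(BJ)/def2-SVP on the data set's geometries. The distances come as C5-H3 at 1.21 Å and C3-H3 at 1.69 Å and C1-C5 at 1.70 Å at the saddle point of step 1. The new bond is C5-H3 with a bond order of 0.65. The breaking pair is C3-H3 with a bond order of 0.21 and C1-C5 with a bond order of 0.69. Between the two alkene carbons I find C1-C3 with a bond order of 1.17. I commit to that picture and turn the page.

Now the second step. I have two molecules side by side, `[CH2:1]=[CH:3]C` and `N[NH:8][CH:5]=O`. The alkene brings C3 and C1, joined by the double bond. The partner brings C5 and N8, joined by a single bond. Four reacting atoms make a ring: C3, C5, N8, C1. Which alkene carbon takes which partner atom? In step 2 C3-C5 and C1-N8 form and N8-C5 breaks. As drawn, C3, the carbon with the methyl group, takes C5, and C1, the methylene carbon, takes N8. C3-C1 drops to a single bond. I draw the result: `C[C@H](C=O)CNN`, with labels `C[C@H:3]([CH:5]=O)[CH2:1][NH:8]N`. I read it off. C3 now carries four unlike groups, namely the methyl group, a hydrogen, C1 and C5, and it is drawn as a stereocentre. C5 has its oxygen and the former H3, which makes an aldehyde group on C3. C1 is a methylene carbon bonded to N8. N8 carries its hydrogen and the amino group. In the product C5 and N8 are no longer bonded. Two molecules have become one, and there is no ring in it.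

How high this time? The climb comes out as a barrier of 54.0 kcal/mol for step 2. Its two sides differ by a reaction energy of -0.6 kcal/mol for step 2. For the reverse direction I note a reverse barrier of 54.6 kcal/mol for step 2.

And the ring at this saddle point? It has C3-C5 at 1.93 Å and C1-N8 at 1.98 Å and N8-C5 at 1.56 Å at the saddle point of step 2. Which of the two new bonds has come further? In bond order they are C3-C5 with a bond order of 0.48 and C1-N8 with a bond order of 0.45. The breaking bond is N8-C5 with a bond order of 0.81, and the alkene bond is C3-C1 with a bond order of 1.30.

The last side is reached. Now the road as a whole.

Each step is an entry of its own in the data set; we have joined them: one entry's product side is the next entry's reactant side, and its energies in the two entries agree within 0.05 kcal/mol. Whether a molecule would take this road, the numbers do not say.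

On the closing structure: the end of this chain lies 26.2 kcal/mol above the starting molecule. On the top: the saddle point of step 1, 94.1 kcal/mol above the starting molecule, is the highest point of this chain. On the second saddle point: the saddle point of step 2 lies 80.8 kcal/mol above the starting molecule: the products of step 1 lie 26.8 kcal/mol above the starting molecule, and step 2's barrier of 54.0 kcal/mol comes on top of that. On the two steps side by side: judged by electronic energy, step 1 is the slowest step of this chain: its barrier, 94.1 kcal/mol, is the largest, and it is also the largest rise to any later saddle point.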